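Which bonds change in this step, and what margin do I keep on a further step of its class?

In `[CH:2]#[N+:4][CH2-:5].C/[N:9]=[CH:8]/CC(F)(F)F>>C[N:9]1[CH2:5][N:4]=[CH:2][C@@H:8]1CC(F)(F)F`, two bonds have to be made, C2-C8 and C5-N9, and C8-N9 drops to a single bond. As drawn, from left to right, this step is a 1,3-dipolar cycloaddition of a nitrile ylide to an imine.

Let us take the left side slowly. The ylide, `[CH:2]#[N+:4][CH2-:5]`, is a chain of three heavy atoms: C2 carries one hydrogen and a triple bond to N4, N4 bears the formal positive charge, and C5 is a methylene end with the formal negative charge. The imine, `C/[N:9]=[CH:8]/CC(F)(F)F`, has a methyl group on N9, and a double bond joins N9 to C8. C8 carries one hydrogen and a methylene group that leads on to a trifluoromethyl group.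

The right side is one molecule, `C[N:9]1[CH2:5][N:4]=[CH:2][C@@H:8]1CC(F)(F)F`, with a five-membered ring of three carbons and two nitrogens. In it, C2 is bonded to C8, and C5 is bonded to N9. No bond is gone completely. The triple bond at C2 is a double bond in the product, and the formal charges are gone. C8 now carries four different groups, namely hydrogen, N9, C2 and the fluorinated side chain, and the drawing gives it one configuration.

All energies are electronic energies in the gas phase; by reaction energy is meant the difference between the separate, relaxed molecules of the two sides; both levels are run on one set of geometries, from B3LYP-D3(BJ)/def2-SVP. For this step the calculation gives a reaction energy of -61.6 kcal/mol at B3LYP-D3(BJ)/def2-SVP and of -66.0 kcal/mol at ωB97M-V/def2-TZVP; that is a shift of -4.4 kcal/mol. Over 45 counted steps of this class, shifts run from -5.6 kcal/mol to -3.9 kcal/mol in eight cases of ten, with a median of -4.8 kcal/mol; this step, one of those counted, lies inside that span. With a further step of this class in hand, the reaction energy at ωB97M-V/def2-TZVP is estimated as the one at B3LYP-D3(BJ)/def2-SVP less 4.8 kcal/mol, usually to within 0.9 kcal/mol, as far as that span reaches from the median; the margin is on the shift between the two levels alone, not on how accurate either level is. For this step the rule yields -61.6 kcal/mol less 4.8 kcal/mol, that is -66.4 kcal/mol; the calculation at ωB97M-V/def2-TZVP has -66.0 kcal/mol, a gap of 0.4 kcal/mol, inside the margin.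

How often such an estimate holds was counted on some computed cases of the class; for further cases it may hold less often.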